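The bonds to be made and broken stand in the drawn reaction, `C[C:1](C)(c1ccc(C#N)cc1)[C:4](=[O:8])[N-:3][Br:9]>>C[C:1](C)(c1ccc(C#N)cc1)[N:3]=[C:4]=[O:8].[Br-:9]`: C1-N3 forms, while C1-C4 and N3-Br9 break. As drawn, from left to right, this step is a Hofmann rearrangement of an N-haloamide anion to an isocyanate and a halide ion. In the reactant, C1 carries two methyl groups and a benzene ring with a cyano group at its para position, and it is bonded to the carbonyl carbon C4. C4 holds O8 and N3, and N3 holds Br9 and the formal negative charge. In the drawn products, the bromine has left as a bromide ion with that charge, and C4 is bonded to N3 and O8 alone. C4-N3 rises to a double bond. Read from the structures, a carbon-nitrogen bond replaces a carbon-carbon bond at C1, and the bromine leaves N3 in the same step.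

How high does the saddle point of this step stand above the reactant? How much of that number depends on the kind of energy chosen, and how much on the level of theory? And where does the path end?

Here the level is ωB97M-V/def2-TZVP//B3LYP-D3(BJ)/ma-def2-SVP (with p functions on hydrogen) in a conductor-like polarizable continuum model of water, energies are told in electronic energy and a barrier is measured from the reactant at its lowest located minimum, save where something else is named; the geometries were optimised in that medium too. The calculation assigns the saddle point a barrier of 20.3 kcal/mol at ωB97M-V/def2-TZVP//B3LYP-D3(BJ)/ma-def2-SVP (with p functions on hydrogen) in a conductor-like polarizable continuum model of water, in electronic energy, above the reactant at its lowest located minimum. Each kind of energy that comes next is a new reading of this one saddle point. With zero-point energy included, the step has a barrier of 18.6 kcal/mol at ωB97M-V/def2-TZVP//B3LYP-D3(BJ)/ma-def2-SVP (with p functions on hydrogen) in a conductor-like polarizable continuum model of water, in electronic energy with zero-point energy, above the reactant at its lowest located minimum. The enthalpy comes next, with a barrier of 19.0 kcal/mol at ωB97M-V/def2-TZVP//B3LYP-D3(BJ)/ma-def2-SVP (with p functions on hydrogen) in a conductor-like polarizable continuum model of water, in enthalpy, above the reactant at its lowest located minimum. The harmonic free energy yields a barrier of 17.9 kcal/mol at ωB97M-V/def2-TZVP//B3LYP-D3(BJ)/ma-def2-SVP (with p functions on hydrogen) in a conductor-like polarizable continuum model of water, in free energy (harmonic, 1 atm), above the reactant at its lowest located minimum. Treating the low modes after Grimme brings a barrier of 18.1 kcal/mol at ωB97M-V/def2-TZVP//B3LYP-D3(BJ)/ma-def2-SVP (with p functions on hydrogen) in a conductor-like polarizable continuum model of water, in free energy (low modes after Grimme, 1 atm), above the reactant at its lowest located minimum.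

One further choice remains. The standard state is the reference concentration, or pressure, at which each dissolved species is taken to be when its free energy is stated. With the reference changed to a concentration, the harmonic treatment gives a barrier of 17.9 kcal/mol at ωB97M-V/def2-TZVP//B3LYP-D3(BJ)/ma-def2-SVP (with p functions on hydrogen) in a conductor-like polarizable continuum model of water, in free energy (harmonic, 1 M), above the reactant at its lowest located minimum. The treatment after Grimme gives a barrier of 18.1 kcal/mol at ωB97M-V/def2-TZVP//B3LYP-D3(BJ)/ma-def2-SVP (with p functions on hydrogen) in a conductor-like polarizable continuum model of water, in free energy (low modes after Grimme, 1 M), above the reactant at its lowest located minimum.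

Now the geometries stay fixed, and the level of theory is what varies. On the geometries optimised at B3LYP-D3(BJ)/ma-def2-SVP (with p functions on hydrogen), the saddle point's and those of the minima on both sides, the barrier in electronic energy above the reactant at its lowest located minimum in a conductor-like polarizable continuum model of water comes to 13.9 kcal/mol at B3LYP-D3(BJ)/ma-def2-SVP (with p functions on hydrogen), 12.6 kcal/mol at B3LYP-D3(BJ)/def2-TZVP, 19.2 kcal/mol at M06-2X/def2-TZVP and 20.3 kcal/mol at ωB97M-V/def2-TZVP.

What remains is the far end of the path. The step has a reaction energy of -45.6 kcal/mol at B3LYP-D3(BJ)/ma-def2-SVP (with p functions on hydrogen) in a conductor-like polarizable continuum model of water, in electronic energy, between the minima at the two ends of the path. The step shows a reaction energy of -42.5 kcal/mol at ωB97M-V/def2-TZVP//B3LYP-D3(BJ)/ma-def2-SVP (with p functions on hydrogen) in a conductor-like polarizable continuum model of water, in electronic energy, between the minima at the two ends of the path.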